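When `C[C:1]#[N+:4][S-:9]` meets `C[C:6](C)=[CH:7]CC#N`, which way round does the new ring close?

Start with the bonds that have to change, and read them by their labels. C1 has to make a new bond to carbon, and S9 has to make a new bond to carbon too. The atoms on offer are C6 and C7, the two ends of the double bond. On either route, C1-N4 is drawn triple in the reactant and double in the product, and C6-C7 drops to a single bond. No bond is lost outright.

Now look at what tells the two alkene carbons apart. C6 carries two methyl groups and no hydrogen. C7 carries one hydrogen and a methylene end that leads on to the cyano group. That difference gives the fork.

Pair C1 with C7 and S9 with C6, and you have the methyl-bearing carbon at sulfur path: C1-C7 forms, S9-C6 forms, and the product is `C[C:1]1=[N:4][S:9][C:6](C)(C)[C@@H:7]1CC#N`. Pair C1 with C6 and S9 with C7, and you have the methyl-bearing carbon at carbon path: C1-C6 forms, S9-C7 forms, and the product is `C[C:1]1=[N:4][S:9][C@H:7](CC#N)[C:6]1(C)C`.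

Walk round each ring to check the drawing. In the product with sulfur on C6, start at S9 and step to C6, then C7, then C1, then N4, and back to S9. In the other product, the walk from S9 goes to C7, then C6, then C1, then N4. The same atoms make up both rings, and only the pairing differs. Both products carry a five-membered ring in which sulfur and nitrogen stay joined.

That leaves two questions open. How long are the forming bonds at the transition state of each path? And how high does each path go from the shared starting point?

Follow the pairing of C1 with C7 to its saddle point. The optimised structure has lengths of 2.23 Å for C1-C7 and 2.73 Å for S9-C6 at the transition state of the methyl-bearing carbon at sulfur path. Now turn to the pairing of C1 with C6, where the calculation finds lengths of 2.25 Å for C1-C6 and 2.69 Å for S9-C7 at the transition state of the methyl-bearing carbon at carbon path. Hold each pair of distances against the pair of atoms you drew, and the two structures are in front of you.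

Next come the heights. What follows is electronic energy at ωB97M-V/def2-TZVP on geometries from B3LYP-D3(BJ)/def2-SVP in the gas phase wherever nothing else is named, with each barrier counted from the separated molecules. Setting the two routes side by side, going from the methyl-bearing carbon at carbon path to the methyl-bearing carbon at sulfur path lowers the barrier in electronic energy above the separated molecules at ωB97M-V/def2-TZVP//B3LYP-D3(BJ)/def2-SVP in the gas phase by 1.3 kcal/mol, from 12.2 kcal/mol to 10.9 kcal/mol. As the answer to your question, the methyl-bearing carbon at sulfur path is favoured over the methyl-bearing carbon at carbon path, of the paths computed.

What sets the two transition states apart? Begin with how far each has travelled along its path. Bond orders are Wiberg bond orders in the IAO basis, at B3LYP-D3(BJ)/def2-SVP. In the calculation, the transition state is early in both paths, and the two paths are about the same in the mean share of their change in bond order that the two forming bonds have made and the synchronicity, all at the transition state.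

What about the far end of each path, the two products measured against the starting molecules? The reaction energy in electronic energy between the separate, relaxed molecules of the two sides at ωB97M-V/def2-TZVP//B3LYP-D3(BJ)/def2-SVP in the gas phase on the methyl-bearing carbon at carbon path, -49.2 kcal/mol, and that on the methyl-bearing carbon at sulfur path, -48.9 kcal/mol, are about the same.

A second pair of barriers stands beside those you have seen, and you can weigh the two pairs yourself: the barrier in electronic energy above the separated molecules at B3LYP-D3(BJ)/def2-SVP in the gas phase on the methyl-bearing carbon at sulfur path, 5.7 kcal/mol, is lower than that on the methyl-bearing carbon at carbon path, 7.2 kcal/mol.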